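`C/[C:6](N)=[N:1]\[C:8](=O)[NH:7]N`

N7-C6 has to be made and N7-C8 has to be broken: can you find both in `C/[C:6](N)=[N:1]\[C:8](=O)[NH:7]N>>C[C@:6](N)([N:1]=[C:8]=O)[NH:7]N`? A class here gathers steps in which the same bonds change; in this step a carbon-nitrogen bond forms, a carbon-nitrogen bond breaks, a carbon-nitrogen single bond becomes a double bond and a carbon-nitrogen double bond becomes a single bond; its fellow members are steps that start from one molecule, from a public data set, recomputed here. The class takes in which changing bonds share an atom and leaves out all else in a structure; in size the members go up to 10 non-hydrogen atoms.

Start with what you have on the left: one open-chain molecule. C6 carries a methyl group and an amino group, and a double bond joins it to N1. N1 has a single bond to C8, and C8 is a carbonyl carbon. The third neighbour of C8 is N7, which bears one hydrogen and an amino group, so that end of the molecule is a hydrazine unit. What shifts in this step? The hydrazine unit does, and N7 is the atom that changes partner, from C8 to C6. N7-C8 breaks and N7-C6 forms; C6-N1 drops to a single bond, and C8-N1 rises to a double bond. Where do the reacting atoms meet? At the saddle point, N7, C6, N1 and C8 form a ring of four atoms. And what is new on the right? C6 is now a saturated stereocentre bearing four different groups: methyl, amino, the hydrazine unit and N1. C8 now belongs to an isocyanate group, with two double bonds, one to N1 and one to oxygen.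

Barriers from the minimum at the reactant end of the path, in electronic energy, in the gas phase, on geometries optimised at B3LYP-D3(BJ)/def2-SVP. Between B3LYP-D3(BJ)/def2-SVP and ωB97M-V/def2-TZVP this step's barrier moves by -2.6 kcal/mol: from 41.4 kcal/mol to 38.8 kcal/mol. For that change the class's median is -1.3 kcal/mol over 116 steps computed alike; eight of ten lie between -3.4 kcal/mol and +0.4 kcal/mol; this step lies inside that span. A median move of -1.3 kcal/mol is less than the scatter around it: the allowance counts for more than the median; for a next step of this class computed alike, add the class's median to its barrier at B3LYP-D3(BJ)/def2-SVP and allow 2.1 kcal/mol either way for the barrier at ωB97M-V/def2-TZVP: eight of ten or more of the counted steps lay inside. This step's own two misses: 2.6 kcal/mol with nothing added, 1.3 kcal/mol with the median added (40.1 kcal/mol against 38.8 kcal/mol); the second is within the allowance. This step belongs to the 116 steps counted.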